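Given the reaction below, which bonds change, and what barrier does the step carry? In `c1cc([C@:2]23[CH:6]=[CH:7][C@H:4]([CH:1]=[CH:5]2)[CH2:8][CH2:10]3)ccn1>>c1cc(-[c:2]2[cH:6][cH:7][cH:4][cH:1][cH:5]2)ccn1.[CH2:8]=[CH2:10]`, the bridgehead C2 carries a pyridine ring, joined through the ring carbon opposite its nitrogen, and the bridgehead C4 carries one hydrogen. The step drawn here, read from left to right, is a retro-Diels-Alder loss of an alkene from a bicyclooctadiene to an arene. The reactant `c1cc([C@:2]23[CH:6]=[CH:7][C@H:4]([CH:1]=[CH:5]2)[CH2:8][CH2:10]3)ccn1` has three two-carbon bridges between C2 and C4: C6 and C7, joined by a double bond as drawn; C5 and C1, joined the same way; and C10 and C8, two methylene carbons joined by a single bond. Each of C1, C5, C6 and C7 carries one hydrogen. The two bonds that break are C2-C10 and C4-C8. The saturated bridge leaves as ethene, `[CH2:8]=[CH2:10]`, in which C8-C10 rises to a double bond. The four single bonds C2-C6, C2-C5, C7-C4 and C4-C1 gain double-bond character, and the double bonds C6-C7 and C1-C5 become bonds of the new benzene ring, made up of C1, C2, C4, C5, C6 and C7. The other product, `[cH:4]1[cH:7][cH:6][c:2](-c2ccncc2)[cH:5][cH:1]1`, is that benzene ring joined at C2 to the pyridine ring. Every barrier is taken from the reactant at its lowest located minimum; nothing was optimised in a solvent model: the gas-phase geometries are kept, and the energy in such a model is computed on them as they are; one level serves throughout, B3LYP-D3(BJ)/def2-SVP, and the energies are electronic. The barrier of this step is 26.4 kcal/mol in the gas phase, 25.6 kcal/mol in a conductor-like polarizable continuum model of acetonitrile: the change of medium shifts the barrier by -0.8 kcal/mol. Looking at all 158 counted steps of this class, this change of medium moves the barrier by -0.7 kcal/mol in the median; -1.2 kcal/mol to -0.1 kcal/mol covers eight of ten steps; this step belongs to those counted and lies within that span. Where a further step of this class comes in, the barrier in the gas phase less 0.7 kcal/mol serves as the estimate of the one in the conductor-like model of acetonitrile, in most cases within 0.6 kcal/mol (so far does the span reach from its median); the margin is on the shift alone, not on how true the continuum model is; with 0.6 kcal/mol of margin on 0.7 kcal/mol, eight cases of ten share the sign of the shift, while its size runs from -1.2 kcal/mol to -0.1 kcal/mol. This step's barrier by the rule is 26.4 kcal/mol less 0.7 kcal/mol, which is 25.7 kcal/mol; the calculation in the conductor-like model of acetonitrile gives 25.6 kcal/mol; the gap, 0.1 kcal/mol, lies inside the margin; had nothing been taken off, 0.8 kcal/mol would lie between the two.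

How often such an estimate holds was counted on some computed cases of the class; for further cases it may hold less often.

On the same geometries the more reliable ωB97M-V/def2-TZVP gives this step a gas-phase barrier of 33.8 kcal/mol.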